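`CCS(=O)(=O)[N:2]=[S@:7](CC)[CH2:4][CH3:3]`

As drawn, S7 carries two ethyl groups and is double-bonded to N2, and N2 carries an ethylsulfonyl group on its other side. Reaction: `CCS(=O)(=O)[N:2]=[S@:7](CC)[CH2:4][CH3:3]>>[CH2:3]=[CH2:4].CCS(=O)(=O)[NH:2][S:7]CC`. The step drawn here, read from left to right, is a syn elimination of a sulfilimine over five centres, the nitrogen taking the beta hydrogen, giving an alkene and a sulfenamide. Who is who: C4 is the methylene carbon of the reacting ethyl group, bonded to S7, and C3 is its methyl carbon, holding H3 and two further hydrogens. In the reactant N2 has two neighbours, S7 and the sulfonyl sulfur. H3 passes from C3 to N2: C3-H3 breaks and N2-H3 forms. C4-S7 breaks as well. C3-C4 rises to a double bond, and those two carbons, each with two hydrogens, make up the ethene, `[CH2:3]=[CH2:4]`. The nitrogen-sulfur bond is drawn double in the reactant and single in the sulfenamide, `CC[S:7][NH:2]S(=O)(=O)CC`. In that product S7 has two neighbours, N2 and one ethyl group, and N2 has three: S7, the former H3 and the sulfonyl sulfur. The structures are the gas-phase ones throughout, and a solvent model is laid on them in single-point calculations; the zero of every barrier is the reactant at its lowest located minimum; the level is B3LYP-D3(BJ)/def2-SVP throughout, and the kind of energy is electronic. From the gas phase to a conductor-like polarizable continuum model of acetonitrile this step's barrier goes from 21.2 kcal/mol to 26.2 kcal/mol, a shift of +5.0 kcal/mol with the change of medium. Among the steps counted for the class, 75 in all, the median shift of the barrier is +3.2 kcal/mol; eight of ten lie between +1.2 kcal/mol and +4.6 kcal/mol; this step, itself counted, lies above that span. For a further step that belongs to this class, its barrier in the gas phase plus 3.2 kcal/mol stands for the one in the conductor-like model of acetonitrile, in most cases within 2.0 kcal/mol, the span's greatest distance from the median; the margin takes up the spread of the shift: how near a continuum model comes to a real solvent is another matter; at 2.0 kcal/mol the margin is over half of the median's 3.2 kcal/mol: the rule says which way the barrier shifts rather than how far. With this step's own numbers the rule reads 21.2 kcal/mol plus 3.2 kcal/mol, or 24.4 kcal/mol; computed in the conductor-like model of acetonitrile, the barrier is 26.2 kcal/mol; the two lie 1.8 kcal/mol apart, inside the margin; had nothing been added, 5.0 kcal/mol would lie between the two; the margin goes by the span's longer side, so a step past the end that lies nearer the median may still be inside it.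

How often such an estimate holds was counted on some computed cases of the class; for further cases it may hold less often.

B3LYP-D3(BJ)/def2-SVP puts this step's gas-phase barrier too low: on the same geometries ωB97M-V/def2-TZVP gives 34.0 kcal/mol.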